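On seeing `[O:9]=[CH:2][C:1]1([CH:8]=[O:7])CC1` the forecaster thought of a carbon monoxide extrusion in which the formyl hydrogen H2 would travel to the oxygen of the neighbouring aldehyde group. The labelled reaction is `C1C[C:1]1([CH:2]=[O:9])[CH:8]=[O:7]>>[O+:9]#[C-:2].C1C[C:1]1=[CH:8][OH:7]`. The drawn structures say which bonds are involved: O7-H2 forms, C2-H2 breaks and C1-C2 breaks, which leaves carbon monoxide `[C-]#[O+]` and the enol `OC=C1CC1`.

What does the reacting ring look like? The atoms H2, C2, C1, C8 and O7 make up a ring of five. The forecaster reasoned that so small a ring would cramp the transfer and that the hydrogen would have to move along a bent path. It reasoned that this alone should push the barrier above that of a roomier cyclic array of the same kind.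

What would the cyclopropane add? The forecaster expected no help from it. C1 would become trigonal, and the forecaster thought that the small ring would restrict how C1 could open its angles while C2 departs. The forecaster reasoned that the only relief would come from the closed-shell fragment that leaves and from the new carbon-carbon double bond of the enol. The barrier was therefore expected to be that of a thermal decarbonylation that shuttles a formyl hydrogen through a small ring.

How far would the breaking bonds have stretched? The forecaster reasoned that C2 and O9 would need to approach the geometry of free carbon monoxide to gain any stabilisation, so that C1-C2 should be stretched a good way toward cleavage. The forecaster pictured the hydrogen as only partway across, with C2-H2 expected to be stretched to a smaller degree. The forecaster concluded that the transition state would be central.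

Now the geometry from the calculation. The starting minimum has C2-H2 measuring 1.11 Å at the reactant end of the path and C1-C2 measuring 1.50 Å. The saddle point shows lengths of 1.20 Å for O7-H2 and 1.42 Å for C2-H2 and 1.94 Å for C1-C2 at the transition state. In the enol the new bond ends as O7-H2 measuring 0.97 Å at the product end of the path.

How much of each bond is left at the saddle point? A word on the quantities: the bond orders are of Wiberg's kind, in the IAO basis and the charges are IAO charges, at B3LYP-D3(BJ)/def2-SVP. The calculation gives a bond order of 0.44 for O7-H2 at the transition state, and for the two breaking bonds, the bond order of C2-H2 at the transition state, 0.45, and that of C1-C2, 0.48, are about the same. As for the hydrogen between its two partners, at the transition state, O7-H2 and C2-H2 are about equally far along. Over the whole set, on average the three forming and breaking bonds stand at 52% of their change in bond order at the transition state. The spectator bonds of the ring of five move too: the calculation finds a bond order of 1.41 for O7-C8 and a bond order of 1.34 for C8-C1, while the departing fragment has a bond order of 2.19 for C2-O9.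

Does the hydrogen carry charge while it crosses? The calculation puts 0.12 e on H2 at the reactant end of the path and then 0.25 e on H2 at the transition state. The receiving oxygen has -0.43 e on O7.

Is there any stop along the way? According to the calculation, the path runs in one stage.

How high is the climb? On the convention: what follows is electronic energy at ωB97M-V/def2-TZVP on geometries from B3LYP-D3(BJ)/def2-SVP in the gas phase wherever nothing else is named, with each barrier counted from the minimum at the reactant end of the path. The calculation gives a barrier of 55.7 kcal/mol in electronic energy above the minimum at the reactant end of the path at ωB97M-V/def2-TZVP//B3LYP-D3(BJ)/def2-SVP in the gas phase. For the whole step it gives a reaction energy of 22.8 kcal/mol in electronic energy between the minima at the two ends of the path at ωB97M-V/def2-TZVP//B3LYP-D3(BJ)/def2-SVP in the gas phase.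

The guesses can now be taken one at a time. On the energy, the blind forecast of 65.0 kcal/mol for the barrier in electronic energy above the minimum at the reactant end of the path at ωB97M-V/def2-TZVP//B3LYP-D3(BJ)/def2-SVP in the gas phase came out 9.3 kcal/mol too high. On the bond to the hydrogen, the blind forecast of 1.40 Å for C2-H2 at the transition state came out 0.02 Å too short, which counts as a hit. On the carbon-carbon bond, the forecast of 2.05 Å for C1-C2 came out 0.11 Å too long, which counts as a hit. On the place of the saddle point along the path, the blind forecast that the transition state would be central holds: this is a central transition state.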